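`c1ccc([C:3]#[N+:5][S-:2])cc1.C1CC1[C:4]#[CH:1]>>c1ccc(-[c:3]2[n:5][s:2][cH:1][c:4]2C2CC2)cc1`

`c1ccc([C:3]#[N+:5][S-:2])cc1.COC[C:4]#[CH:1]>>COC[c:4]1[c:3](-c2ccccc2)[n:5][s:2][cH:1]1`

As drawn, from left to right, either reaction is a 1,3-dipolar cycloaddition of a nitrile sulfide to an alkyne.

The nitrile sulfide is the same in the cyclopropyl member and the methoxymethyl member: a phenyl ring stands on C3, C3 is triply bonded to N5, and N5 is bonded to S2, with the formal positive charge on N5 and the formal negative charge on S2. The partner in each member is a terminal alkyne with the triple bond C4-C1, in which C1 carries a hydrogen and C4 carries a substituent. Two bonds form in both reactions: C3-C4, between the carbon end of the dipole and the substituted alkyne carbon, and S2-C1, between the sulfur end and the terminal alkyne carbon. No bond breaks as drawn. The new ring runs C3, N5, S2, C1, C4, and each product is an isothiazole with the phenyl ring on C3 and a hydrogen on C1. The one group that is changed is the substituent on C4, which stays there in the product. In the cyclopropyl member it is a three-membered carbon ring, bonded to C4 through one of its ring carbons. In the methoxymethyl member it is a methylene carbon bonded to C4 and to the oxygen of a methyl ether. Either group stands directly on an atom that gains a bond.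

Electronic energy and the level B3LYP-D3(BJ)/def2-SVP apply to every barrier here; the two barriers have the same kind of zero: the separated molecules; the energies in both media rest on the geometries optimised in the gas phase; gaps of 1.0 kcal/mol or less are left uncalled. In the gas phase the barrier is 8.8 kcal/mol for the cyclopropyl member and 7.1 kcal/mol for the methoxymethyl member, a gap of 1.7 kcal/mol with the methoxymethyl member as the lower. In a conductor-like polarizable continuum model of acetonitrile one finds a barrier of 11.4 kcal/mol for the cyclopropyl member and of 9.3 kcal/mol for the methoxymethyl member, a gap of 2.1 kcal/mol with the methoxymethyl member as the lower. The change from the gas phase to the conductor-like model of acetonitrile moves the cyclopropyl member's barrier by +2.6 kcal/mol and the methoxymethyl member's by +2.2 kcal/mol; with its sign, as the methoxymethyl member's barrier less the cyclopropyl member's, the gap reads -1.7 kcal/mol and then -2.1 kcal/mol: a move of 0.4 kcal/mol. Taking the counted pairs of the class together, 383 pairs of 291 reactions, the median size of a barrier's move is 2.4 kcal/mol, that of a gap's move 0.2 kcal/mol; 0.6 kcal/mol or less is the move of eight gaps in ten; of the 134 pairs whose gap is called in the gas phase, the order in the conductor-like model of acetonitrile is the same in 101, the reverse in none and too close to call in 33; this pair is among those counted. For a further pair of this class, the estimate of the gap in the conductor-like model of acetonitrile is the gap in the gas phase, to within 0.6 kcal/mol in eight cases of ten; the barriers themselves move at least twice as far: 2.4 kcal/mol in the median against 0.2 kcal/mol; these numbers leave aside how near the continuum model comes to the truth. For this pair the gap's move is 0.4 kcal/mol: within the 0.6 kcal/mol that covers eight cases of ten; and the order stands: the lower barrier is the methoxymethyl member's in the gas phase and in the conductor-like model of acetonitrile.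

How often such an estimate holds was counted on some computed cases of the class; for further cases it may hold less often.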